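Which groups sit on the reacting atoms? In `CC(C)CC[C@:2]1([Cl:8])[N:6]=[N:1]1>>CC(C)CC[C:2][Cl:8].[N:6]#[N:1]` the carbon C2 carries the chlorine Cl8 and an open alkyl chain, and its two remaining bonds go to the nitrogens N6 and N1. As drawn, from left to right, this step is a loss of dinitrogen from a diazirine to a carbene.

What is the reactant as a whole? In `CC(C)CCC1(Cl)N=N1`, one carbon and two nitrogens make up a three-membered ring, and a double bond joins the two nitrogens. The ring carbon carries no hydrogen: all four of its neighbours are heavy atoms. Each nitrogen has two neighbours, the ring carbon and the other nitrogen, and carries no further group.

What does the chain consist of? Reading outward from C2, there are two methylene groups in a row and then a methine group that carries two methyl groups. That makes five carbons, and the branch stands at the third carbon out from C2. None of these carbons bears a label, and the chain is drawn alike on both sides of the arrow.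

Which bonds change in the ring? C2-N6 breaks and C2-N1 breaks, in the same step, so the ring opens and both nitrogens leave the carbon. No new bond between two separate atoms is drawn. No hydrogen moves, and neither side shows a formal charge.

What is new on the right of the arrow? One molecule has become two. N6-N1 rises to a triple bond in `N#N`, where each nitrogen has the other as its sole neighbour. In `CC(C)CC[C:2][Cl:8]`, C2 bears two neighbours: Cl8 and the methylene group of the chain.

B3LYP-D3(BJ)/def2-SVP for energies, geometries and harmonic frequencies alike, an ideal gas at 298.15 K and 1 atm; in this class one molecule passes through the saddle point, and barriers count from the reactant at its lowest located minimum. Added here are the changes in zero-point energy and thermal enthalpy and the entropy term, which is minus the temperature times the change in entropy. A correction of -2.6 kcal/mol leads from 35.8 kcal/mol in electronic energy to 33.2 kcal/mol in free energy. One molecule keeps its translation and nearly all its rotation: the entropy term alone comes to -0.6 kcal/mol. 53 reactions counted for the class: a median correction of -2.1 kcal/mol, four in five between -2.8 kcal/mol and -1.3 kcal/mol; here it lies inside that range. A margin of 0.8 kcal/mol around the electronic barrier less 2.1 kcal/mol took in at least four in five of these reactions: keep it for a further reaction. For this reaction the median correction gives 33.7 kcal/mol, the computed barrier 33.2 kcal/mol: a gap of 0.5 kcal/mol, inside the margin.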